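I start with what is drawn: `CC(=O)/[CH:9]=[N+:5](\C)[CH2-:4].C[CH:8]=[CH2:6]>>CC(=O)[C@H:9]1[N:5](C)[CH2:4][CH2:6][C@H:8]1C`. On the dipole, C9 carries an acetyl group and a hydrogen. N5 in the middle carries a methyl group and a formal plus charge. C4 is a methylene end with the formal minus charge. On the alkene, C6 is a methylene end and C8 carries a methyl group. That is the methyl member.

The acetoxy member changes one thing. Its alkene is `CC(=O)O[CH:8]=[CH2:6]`, with the acetoxy group bound to C8 through oxygen. The dipole stays as it was.

Now I place the change. C9-C8 forms and C4-C6 forms, and the product is a ring of five atoms. So the varied group sits directly on an atom that gains a bond, and C6, next door, gains the other one.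

Three questions, then. What does this swap do to the barrier? What happens at C9-C8, the bond at the changed carbon? And what happens at C4-C6, one atom away from it?

I take the barrier now. Unless something else is named, an energy here is an electronic energy at ωB97M-V/def2-TZVP on geometries from B3LYP-D3(BJ)/def2-SVP in the gas phase and a barrier is counted from the separated molecules. In the calculation, going from the methyl member to the acetoxy member lowers the barrier in electronic energy above the separated molecules at ωB97M-V/def2-TZVP//B3LYP-D3(BJ)/def2-SVP in the gas phase by 4.9 kcal/mol, from 5.5 kcal/mol to 0.6 kcal/mol.

Next, the transition states. Each one is endo, with the carbonyl of the acetyl group on C9 turned s-cis to the C9-N5 double bond. I go to the bond at C8, and then to the other one, member by member. In the optimised structures, C9-C8 at the transition state of the methyl member, 2.53 Å, is longer than C4-C6, 2.20 Å. For the other member, C9-C8 at the transition state of the acetoxy member, 2.54 Å, is longer than C4-C6, 2.19 Å.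

How far have the bonds come? One convention goes down here: by bond order is meant the Wiberg bond order in the IAO basis, at B3LYP-D3(BJ)/def2-SVP. Placing the two members side by side, the two members are about the same in the C9-C8 distance, the C4-C6 distance, the mean share of their change in bond order that the two forming bonds have made and the synchronicity, all at the transition state. On position along the path, the transition state is early in both members.

Where does the step end? Between the two sides, the reaction energy in electronic energy between the separate, relaxed molecules of the two sides at ωB97M-V/def2-TZVP//B3LYP-D3(BJ)/def2-SVP in the gas phase for the acetoxy member, -61.5 kcal/mol, is lower than that for the methyl member, -60.0 kcal/mol.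

The geometry calculation has its own barriers, and there the barrier in electronic energy above the separated molecules at B3LYP-D3(BJ)/def2-SVP in the gas phase for the acetoxy member, -4.5 kcal/mol, is lower than that for the methyl member, 1.2 kcal/mol.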